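Question: when `[CH2:7]=[CH:9][CH:8]=[O:2]` adds across the ring double bond of `C1C[CH:3]=[CH:5]1`, which of the two approaches, exo or endo, has which barrier, and how do the two transition states differ?

Start from the drawn structures. In the first molecule a terminal methylene carbon, C7, is joined through C9 and C8 to the carbonyl oxygen O2, a chain of four atoms with two double bonds. In the second molecule the alkene carbons C3 and C5 are part of a four-membered ring, and each of them has a saturated methylene group as its other ring neighbour. No further group sits on the reacting atoms. C7-C5 forms and O2-C3 forms on both paths. C7-C9, C8-O2 and C5-C3 each drop to a single bond, and C9-C8 rises to a double bond. The reacting atoms form a ring of six at the transition state. The fork therefore lies only in the geometry of the approach: as drawn, the exo path gives `C1=CO[C@H]2CC[C@H]2C1`, the endo path gives `C1=CO[C@@H]2CC[C@@H]2C1`, but these are mirror images, and each path gives both.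

From the structures alone, the forecaster reasoned that two effects would oppose each other. Repulsion between the ring methylene groups and the backbone of the four-atom chain was expected to count against endo. Attractive contacts between the methylene hydrogens and the chain's pi system were expected to count for endo. The forecaster judged that the attraction would outweigh the repulsion, and it thought that the margin would stay small since a four-membered ring would offer only weak contacts.

For the numbers that follow, energies are given in electronic energy at ωB97M-V/def2-TZVP//B3LYP-D3(BJ)/def2-SVP in the gas phase, unless something else is named, and a barrier is counted from the separated molecules. On the ranking of the two barriers, the blind forecast that the endo path would have the lower barrier holds: the barrier in electronic energy above the separated molecules at ωB97M-V/def2-TZVP//B3LYP-D3(BJ)/def2-SVP in the gas phase on the endo path, 20.1 kcal/mol, is lower than that on the exo path, 21.4 kcal/mol. The blind forecast of 1.2 kcal/mol for the gap by which the endo path would lie below the other, both barriers taken in electronic energy above the separated molecules at ωB97M-V/def2-TZVP//B3LYP-D3(BJ)/def2-SVP in the gas phase, came out 0.1 kcal/mol too small, which counts as a hit.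

Put as a difference, the barrier in electronic energy above the separated molecules at ωB97M-V/def2-TZVP//B3LYP-D3(BJ)/def2-SVP in the gas phase of the exo path lies 1.3 kcal/mol above that of the endo path. The products come next: the reaction energy in electronic energy between the separate, relaxed molecules of the two sides at ωB97M-V/def2-TZVP//B3LYP-D3(BJ)/def2-SVP in the gas phase on the endo path, -36.0 kcal/mol, and that on the exo path, -36.0 kcal/mol, are about the same.

Now to the two saddle points themselves. For the words used here, by bond order is meant the Wiberg bond order in the IAO basis, by charge the IAO charge, at B3LYP-D3(BJ)/def2-SVP. Along the reaction coordinate, the transition state is early in both paths. As for the two new bonds, at the exo transition state, C7-C5 is further along than O2-C3, and at the endo transition state, C7-C5 is further along than O2-C3. Set side by side, the two paths are about the same in the mean share of their change in bond order that the two forming bonds have made, the charge on C7, the charge on O2, the charge on C5, the charge on C3 and the synchronicity, all at the transition state. At the level of the geometries, the barrier in electronic energy above the separated molecules at B3LYP-D3(BJ)/def2-SVP in the gas phase on the endo path, 13.9 kcal/mol, and that on the exo path, 14.7 kcal/mol, are about the same.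

The answer to the question: the endo path is favoured over the exo path, of the paths computed.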